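Start with the bonds that have to be made and broken in `N[CH2:1][CH2:9][NH:7][CH:5]=[C:2]=[O:8]>>N[CH2:1]/[C:2]([O-:8])=[CH:5]\[NH+:7]=[CH2:9]`: C1-C2 is the new bond, and C9-C1 breaks. Now read the labels along the chain of the reactant, `N[CH2:1][CH2:9][NH:7][CH:5]=[C:2]=[O:8]`. You find the amino group on C1, C1 joined to C9, C9 joined to N7, N7 joined to C5, and C5 doubly bonded to C2, which carries O8 through a second double bond. What moves is C1: it takes its amino group along and passes from C9 to C2. Count the atoms of the row it travels over: C9, N7, C5 and C2 make four, so C1 goes from one end of a chain of four atoms to the other.

Then read the other side of the arrow, `N[CH2:1]/[C:2]([O-:8])=[CH:5]\[NH+:7]=[CH2:9]`. C9 is left as a methylene end on N7. C9-N7 rises to a double bond, and N7 carries a formal positive charge. C2-O8 drops to a single bond, and O8 carries a formal negative charge. Every hydrogen stays on the atom that carries it in the reactant. So there is your task, and you should keep those labels in front of you as we walk along the path.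

You need two conventions for the walk. What follows is electronic energy at B3LYP-D3(BJ)/def2-SVP in the gas phase wherever nothing else is named, with each barrier counted from the minimum at the reactant end of the path. For the bonds, the charges are IAO charges and the bond orders are of Wiberg's kind, in the IAO basis.

Now take C1 and the two carbons it deals with, C2 and C9. 1% into the stretch of the path in which the bonds change, the electronic energy at B3LYP-D3(BJ)/def2-SVP in the gas phase stands at 16.7 kcal/mol above the minimum at the reactant end of the path; C1-C2 is 2.51 Å long (bond order 0.03), C9-C1 is 1.70 Å long (0.91).

Where does the transition state lie? The transition state comes at 50% of the stretch of the path in which the bonds change, and judged by how far the bond changes have come, the transition state is central. The path has a single stage.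

How high is the climb to it? The calculation finds a barrier in electronic energy above the minimum at the reactant end of the path at B3LYP-D3(BJ)/def2-SVP in the gas phase that comes to 49.7 kcal/mol. Beside it stands a barrier in electronic energy above the minimum at the reactant end of the path at ωB97M-V/def2-TZVP//B3LYP-D3(BJ)/def2-SVP in the gas phase that comes to 54.5 kcal/mol.

Now return to C1 on the other side of the barrier. How do C1-C2 and C9-C1 stand there? 99% into the stretch of the path in which the bonds change, the electronic energy at B3LYP-D3(BJ)/def2-SVP in the gas phase stands at 25.2 kcal/mol above the minimum at the reactant end of the path; C1-C2 is 1.65 Å long (bond order 0.88), C9-C1 is 2.60 Å long (0.03). At 99% of that stretch the path is not yet at its end: the energy there lies 22.2 kcal/mol above the minimum at the product end of the path. The calculation gives a reaction energy in electronic energy between the minima at the two ends of the path at B3LYP-D3(BJ)/def2-SVP in the gas phase that comes to 3.0 kcal/mol.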